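`CC[N:2]=[N+:4]=[N-:7].N#C[C:1](C#N)=[CH2:8]>>CC[N:2]1[N:4]=[N:7][CH2:8][C:1]1(C#N)C#N`

`Fc1ccc([N:2]=[N+:4]=[N-:7])cc1.N#C[C:1](C#N)=[CH2:8]>>N#C[C:1]1(C#N)[N:2](c2ccc(F)cc2)[N:4]=[N:7][CH2:8]1`

The pair shown is made of two reactions of a single class: each time, from left to right as drawn, a 1,3-dipolar cycloaddition of an azide to an alkene.

Common to the ethyl member and the 4-fluorophenyl member are the alkene, whose C1 carries two cyano groups and whose C8 is a methylene carbon, and the chain of three azide nitrogens, N2, N4 and N7, with N2 as the substituted end and N7 as the unsubstituted end. Each left-hand side consists of these two separate molecules, and each right-hand side is a single molecule containing a ring of five atoms, running N2, N4, N7, C8, C1 and back to N2. Two bonds are new on the right-hand side in both members: N2-C1 and N7-C8. As drawn, C1-C8 drops to a single bond, and N2-N4 drops to a single bond. The formal charges drawn on N4 and N7 on the left-hand side are gone on the right-hand side.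

The one group that is changed is the substituent on N2: an ethyl group in the ethyl member and a 4-fluorophenyl group in the 4-fluorophenyl member. On both sides of each reaction this group is bonded directly to N2, an atom whose bonds change. On the right-hand side, with N2 in the ring, the group stands next to C1 and N4. In the ethyl member, a methylene carbon of the group is the atom bonded to N2. In the 4-fluorophenyl member, that atom is a carbon of the benzene ring, and the fluorine stands at the ring position opposite it, further off from the atoms whose bonds change.

A difference of 1.0 kcal/mol or less is too close to call; above that, the lower reaction energy is the more negative or less positive one; reactants and products keep the structures optimised at B3LYP-D3(BJ)/def2-SVP, at whichever level their energy is computed; both reaction energies are defined alike: the difference between the separate, relaxed molecules of the two sides, with the left-hand side subtracted; only the level changes; the reaction energies stay electronic and in the gas phase.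

At B3LYP-D3(BJ)/def2-SVP the ethyl member shows a reaction energy of -19.7 kcal/mol, the 4-fluorophenyl member one of -16.1 kcal/mol: the ethyl member is lower in reaction energy by 3.6 kcal/mol.

Taken at B3LYP-D3(BJ)/def2-TZVP, the reaction energy is -13.5 kcal/mol in the ethyl member's case and -9.9 kcal/mol in the 4-fluorophenyl member's; the two differ by 3.6 kcal/mol, with the ethyl member the lower.

The difference, the 4-fluorophenyl member's reaction energy less the ethyl member's, is what a formal exchange would cost or give: the 4-fluorophenyl member's reaction forwards together with the ethyl member's backwards.

The shifts from B3LYP-D3(BJ)/def2-SVP to B3LYP-D3(BJ)/def2-TZVP are +6.2 kcal/mol (the ethyl member) and +6.2 kcal/mol (the 4-fluorophenyl member); the difference is +3.6 kcal/mol both times: unchanged to the tenth.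

From 758 reactions of this class 837 pairs were formed and counted: this change of level shifts a reaction energy by 6.8 kcal/mol and the difference within a pair by 0.5 kcal/mol, median sizes; in eight pairs out of ten the difference changes by at most 1.0 kcal/mol; 574 pairs can be ranked at B3LYP-D3(BJ)/def2-SVP, and at B3LYP-D3(BJ)/def2-TZVP the ranking is unchanged in 490, reversed in 1 and lost, as too close, in 83; the pairs counted for the class include this pair.

Looking ahead to the next pair of this class, the difference at B3LYP-D3(BJ)/def2-TZVP can be put equal to the one at B3LYP-D3(BJ)/def2-SVP, a rule that is off by 1.0 kcal/mol or less eight times out of ten; the ranking is kept in 490 of 574 ranked pairs; one reaction energy alone shifts by 6.8 kcal/mol in the median, at least double the 0.5 kcal/mol of a difference; the 1.0 kcal/mol reflects how the differences scatter, not how accurate either level is.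

The rule holds exactly here: the difference is the same to the tenth at both settings; the ranking is the same both times: the ethyl member lies lower at B3LYP-D3(BJ)/def2-SVP and at B3LYP-D3(BJ)/def2-TZVP.

How often such an estimate holds was counted on some computed cases of the class; for further cases it may hold less often.

With the geometries unchanged, a better level, ωB97M-V/def2-TZVP, gives reaction energies of -24.1 kcal/mol for the ethyl member and -20.0 kcal/mol for the 4-fluorophenyl member.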